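`O=[S@:4]1[CH2:6][C:8](c2c(F)c(F)c(F)c(F)c2F)=[CH:9][CH2:5][O:7]1`

Six atoms make up the ring: S4, C6, C8, C9, C5 and O7, closed by the bond from O7 back to S4. Every bond that changes lies in this ring. I write the starting molecule with its labels: `O=[S@:4]1[CH2:6][C:8](c2c(F)c(F)c(F)c(F)c2F)=[CH:9][CH2:5][O:7]1`.

I walk round it once. S4 is bonded to C6 and O7, and it carries a second oxygen outside the ring. C6 is a methylene between S4 and C8. C8 holds the pentafluorophenyl group and a double bond to C9. C9 has one hydrogen and is joined to C5. C5 is a methylene between C9 and O7. O7 links C5 to S4. The pentafluorophenyl group is a six-carbon ring with five fluorine atoms. None of its bonds is on my list of changes. It stays on C8 throughout.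

Now the whole change: `O=[S@:4]1[CH2:6][C:8](c2c(F)c(F)c(F)c(F)c2F)=[CH:9][CH2:5][O:7]1>>O=[S:4]=[O:7].Fc1c(F)c(F)c([C:8](=[CH2:6])[CH:9]=[CH2:5])c(F)c1F`. Two bonds break, C6-S4 and C5-O7. S4 leaves with O7 and its second oxygen as sulfur dioxide, `O=[S:4]=[O:7]`. C6, C8, C9 and C5 stay joined in a chain as the diene `[CH2:5]=[CH:9][C:8](=[CH2:6])c1c(F)c(F)c(F)c(F)c1F`. I settle the remaining bonds one at a time. C6-C8 rises to a double bond. C9-C5 rises to a double bond. C8-C9 drops to a single bond. O7-S4 gains double-bond character. No atom of the ring gains a new neighbour. That is the bookkeeping, and I am done with it.

Here comes the fork, and the bonds do not mark it. The same molecule goes in on both paths. The same two molecules come out. The same bonds change. The paths differ by name: one is endo, the other exo. On each, the reacting atoms form a ring of six atoms at the transition state. So the drawn structures leave me with questions. What does the whole change come to in energy? How high is each barrier from the common zero? Which path has the lesser barrier, and by how much? How far along is each transition state? Do the breaking bonds and the charges at their ends differ between the two?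

I take the questions in that order. I fix the terms for every energy here: the level is ωB97M-V/def2-TZVP//B3LYP-D3(BJ)/def2-SVP in the gas phase and the energies are given in electronic energy, unless something else is named; a barrier is counted from the reactant at its lowest located minimum.

The end points come next. Both paths start and finish at the same structures. In the calculation, the reaction energy in electronic energy between the separate, relaxed molecules of the two sides at ωB97M-V/def2-TZVP//B3LYP-D3(BJ)/def2-SVP in the gas phase on the exo path, 9.3 kcal/mol, and that on the endo path, 9.3 kcal/mol, are about the same.

Now the two saddle points. I take the endo path and then the exo path, each counted from the same reactant. Each has to reach its transition state from that one zero. Setting the two side by side, going from the exo path to the endo path lowers the barrier in electronic energy above the reactant at its lowest located minimum at ωB97M-V/def2-TZVP//B3LYP-D3(BJ)/def2-SVP in the gas phase by 1.2 kcal/mol, from 26.9 kcal/mol to 25.7 kcal/mol.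

That brings me to the fork I set out with. Of the two names, the endo path is favoured over the exo path, of the paths computed.

Now I look inside the transition states. I need terms for what I say about bonds and atoms: the charges are IAO charges and the bond orders are of Wiberg's kind, in the IAO basis, at B3LYP-D3(BJ)/def2-SVP.

How far along is each structure on its way from the ring to the two molecules? The transition state is central in both paths.

And the two bonds that break, with the atoms at their ends? The two paths are about the same in the C6-S4 distance, the C5-O7 distance, the charge on C6, the charge on C5, the charge on O7 and the charge on S4, all at the transition state.

One question remains on the barriers. What do they come to at the level of the geometries? Here the barrier in electronic energy above the reactant at its lowest located minimum at B3LYP-D3(BJ)/def2-SVP in the gas phase on the exo path, 22.1 kcal/mol, and that on the endo path, 21.1 kcal/mol, are about the same.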